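A: The drawing is `CCO[C:5]1=[C:9](C)[CH2:7][S@:1](=O)[O:2][CH2:4]1>>CCO[C:5]([C:9](C)=[CH2:7])=[CH2:4].O=[S:1]=[O:2]`. The forecaster thought at once of a ring giving up a small stable molecule.

B: What does the ring hold?

A: Six atoms: S1, O2, C4, C5, C9 and C7. S1 bears a second oxygen outside the ring, the ethoxy group stands on C5 and the methyl group on C9. C7-S1 and C4-O2 break. C9-C5 drops to a single bond, while C7-C9 and C5-C4 each rise to a double bond. O2-S1 gains double-bond character. The four carbons C7, C9, C5 and C4 stay behind as a chain, carrying the ethoxy and methyl groups.

B: And the name of the step?

A: The step drawn here, read from left to right, is a retro-hetero-Diels-Alder loss of sulfur dioxide from a sultine to a diene.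

B: What did the forecaster make of the two breaking bonds?

A: The forecaster reasoned that the carbon-sulfur bond was the longer and weaker one. It expected C7-S1 to stretch further in absolute terms at the transition state, while C4-O2 would stretch by less but by a larger fraction of its starting length.

B: And the two substituents?

A: The forecaster thought the ethoxy group on C5 would ease the departure of O2 from C4. It argued that the methyl group on C9 would help the new double bond by weak donation. Both groups should lower the barrier against an unsubstituted ring.

B: Where on the path should the transition state stand?

A: The forecaster reasoned that losing a small stable gas molecule would make the step favourable, so the transition state should be central. It guessed a figure for the barrier and a length for each breaking bond.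

B: How high does the climb come out?

A: Unless something else is named, barriers are counted from the minimum at the reactant end of the path and given in free energy (harmonic, 1 atm), in the gas phase, at ωB97M-V/def2-TZVP//B3LYP-D3(BJ)/def2-SVP. The calculation gives a barrier of 22.6 kcal/mol above the minimum at the reactant end of the path, in free energy (harmonic, 1 atm) at ωB97M-V/def2-TZVP//B3LYP-D3(BJ)/def2-SVP in the gas phase. The blind forecast of 27.0 kcal/mol for the barrier in free energy (harmonic, 1 atm) above the minimum at the reactant end of the path at ωB97M-V/def2-TZVP//B3LYP-D3(BJ)/def2-SVP in the gas phase was 4.4 kcal/mol too high.

B: And the balance between the two ends?

A: For the whole step the calculation has a reaction energy of -3.2 kcal/mol between the minima at the two ends of the path, in free energy (harmonic, 1 atm) at ωB97M-V/def2-TZVP//B3LYP-D3(BJ)/def2-SVP in the gas phase.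

B: Now the distances, with the carbon-sulfur bond.

A: The optimised structures have C7-S1 measuring 1.90 Å at the reactant end of the path and C7-S1 measuring 2.27 Å at the transition state. The forecast of 2.45 Å for C7-S1 was 0.18 Å too long.

B: The carbon-oxygen bond?

A: Here the path shows C4-O2 measuring 1.44 Å at the reactant end of the path and C4-O2 measuring 1.93 Å at the transition state. The forecast of 2.10 Å for C4-O2 was 0.17 Å too long. The guess that C7-S1 would stretch further in absolute terms does not hold: C4-O2 lengthens more.

B: Does the path pause anywhere?

A: The path has a single stage, and along the path C4-O2 and C7-S1 change together.

B: What do the bond orders say at the saddle point?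

A: The bond orders are of Wiberg's kind, in the IAO basis and the charges are IAO charges, at B3LYP-D3(BJ)/def2-SVP. The bond order of C7-S1 at the transition state, 0.44, and that of C4-O2, 0.44, are about the same.

B: The rest of the ring?

A: The saddle point carries a bond order of 1.36 for C7-C9 at the transition state and a bond order of 1.32 for C5-C4. Beside these stand a bond order of 1.35 for C9-C5 and a bond order of 1.07 for O2-S1.

B: What about the charges on the two ring heteroatoms?

A: The calculation assigns -0.56 e on O2 at the reactant end of the path and -0.67 e on O2 at the transition state. Its neighbour has 1.22 e on S1 at the reactant end of the path and 1.21 e on S1 at the transition state.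

B: How far has each breaking bond come?

A: C7-S1 has made 49% of its change in bond order, and C4-O2 has made 53% of its change in bond order. On average the two breaking bonds stand at 51% of their change in bond order, with a synchronicity of 0.96 at the transition state. The blind forecast that the transition state would be central holds: the transition state is central.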